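Let us put the step on the board: `[C@H:5]1([C@@H](O)[C@@H](CO)O[C@H]([C@H:1]1[O:8][C:9](=[O:6])C)Nc1cccc2ccccc21)O>>C[C:9]([OH:6])=[O:8].[C:5]1(O)=[CH:1][C@H](Nc2cccc3c2cccc3)O[C@H](CO)[C@@H]1O`. O6-H5 has to form, and O8-C1 and C5-H5 have to break. This is a loss of acetic acid from an acetate. Beside those three, C9-O6 falls to a single bond, C9-O8 rises to a double bond, and C1-C5 becomes a double bond.

Now let us look at what sits around the reacting atoms. The ring holds six atoms, one of them oxygen. The two bonds that break sit on neighbouring ring atoms, C1 and C5. C1 carries the acetate group through O8, and its other carbon neighbour in the ring bears the nitrogen of the naphthylamine group. C5 carries a hydroxyl group beside H5. In the reactant H5 is bonded to C5; in the products it is bonded to O6, the carbonyl oxygen of the acetate group. C9 keeps both of its oxygens, so the acetate group comes away as acetic acid. The other product keeps C1 and C5 in its ring, joined by the double bond, with the hydroxyl group on C5.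

So we have three bonds to ask about at the transition state. How long is each of them there? For the bond to the acetate oxygen, the calculation yields an O8-C1 length of 1.44 Å at the start of the path and O8-C1 at 1.92 Å at the saddle point. The bond that H5 gives up shows C5-H5 of length 1.09 Å at the start of the path and C5-H5 at 1.39 Å at the saddle. At O6, we find O6-H5 measuring 1.23 Å at the saddle and O6-H5 at 0.99 Å at the path's product end.

Lengths of different bonds are hard to set side by side, so we turn to a second measure. Here bond orders are Wiberg values, computed with GFN2-xTB. How much of each of the three bonds is present at the transition state? The computed values are a bond order of 0.36 for O8-C1 at the transition state, a bond order of 0.38 for C5-H5 and a bond order of 0.44 for O6-H5. And what about the two bonds around C9? There we see a bond order of 1.39 for C9-O6 and a bond order of 1.48 for C9-O8. Between the two ring carbons, the computed structure shows a bond order of 1.34 for C1-C5.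

That leaves two questions: how high is the climb, and where does the step finish? For the energies, barriers start from the reactant-side minimum, as gas-phase free energy (low modes after Grimme, 298 K, 1 atm). Both geometries and energies stem from a neural network potential named OrbMol v2. The potential stands in for ωB97M-V in def2-TZVPD. A small network taught on like steps at the potential's target DFT level adjusted the electronic energies and left the geometries unchanged. The climb comes out as a barrier of 46.8 kcal/mol. The step as a whole carries a reaction energy of -3.5 kcal/mol, from the first minimum to the last, with the products still together as one complex. One starting conformer lies behind the barrier. Not drawn is a hydrogen bond at the end, from the former H5 to a nitrogen. Thermal terms come from the potential without the correction.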